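The bonds that have to be broken in `C[N:8]1[C:4](=[O:10])[C:2](=[O:6])[CH:9]=[C:3]1c1ccc(-c2ccco2)cc1>>C/[N:8]=[C:3](\c1ccc(-c2ccco2)cc1)[CH:9]=[C:2]=[O:6].[C-:4]#[O+:10]` are N8-C4 and C4-C2, and no pair of atoms that is unbonded in the reactant ends up bonded in the products. As drawn, from left to right, this step is a loss of carbon monoxide from a pyrrole-2,3-dione to an imidoylketene. The reactant `C[N:8]1[C:4](=[O:10])[C:2](=[O:6])[CH:9]=[C:3]1c1ccc(-c2ccco2)cc1` is built on a five-membered ring of N8, C4, C2, C9 and C3, closed by the bond from C3 to N8. N8 is a ring nitrogen that carries a methyl group, and it is bonded to C3 and to C4. C4 is a ring carbonyl carbon with a double bond to O10, and it stands next to C2, another ring carbonyl carbon with a double bond to O6. C9 bears a hydrogen and has a double bond to C3. C3 carries a benzene ring, and that benzene ring carries a furan ring at its para position; neither of these rings holds a reacting atom. C4 is the one ring atom that leaves: N8-C4 and C4-C2 are its two links to the ring, and O10 goes with it. In the ketene `C/[N:8]=[C:3](/[CH:9]=[C:2]=[O:6])c1ccc(-c2ccco2)cc1` the five-membered ring is gone, and an open chain runs from the methyl group on N8 through C3 and C9 to C2. N8-C3 rises to a double bond, C9-C3 drops to a single bond, and C2-C9 rises to a double bond. C2 now bears two double bonds, one to C9 and one to O6, while C3 keeps its aryl group. The other product, `[C-:4]#[O+:10]`, consists of C4 and O10 alone, joined by a triple bond and drawn with a negative formal charge on C4 and a positive one on O10. Gas phase, electronic energies, barriers from the reactant at its lowest located minimum; the geometries come from B3LYP-D3(BJ)/def2-SVP. From B3LYP-D3(BJ)/def2-SVP to ωB97M-V/def2-TZVP this step's barrier goes from 45.8 kcal/mol to 43.5 kcal/mol: by -2.3 kcal/mol. Over 84 steps of the class, computed alike, that change has a median of -2.6 kcal/mol; its middle eight tenths run from -3.9 kcal/mol to -1.6 kcal/mol: this step lies inside that span. In eight of ten or more of these steps the class's median, added to the barrier at B3LYP-D3(BJ)/def2-SVP, gave the barrier at ωB97M-V/def2-TZVP to within 1.3 kcal/mol: on a next step of the class computed alike allow for that much. Tried on this step: 43.2 kcal/mol expected, 43.5 kcal/mol found at ωB97M-V/def2-TZVP: off by 0.3 kcal/mol, inside the allowance.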